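Note to self, start with what sits at the reacting atoms in `CC[NH+:9](CC)[BH3-:5].C[CH:7]=[O:2]>>CC[N:9](CC)[BH2:5].C[CH2:7][OH:2]`: N9 carries two ethyl groups, H9 and B5; B5 carries H5 and two further hydrogens; C7 carries a methyl group and one hydrogen, and it is double-bonded to O2, which has no other substituent.

The step drawn here, read from left to right, is a transfer of two hydrogens from an amine borane to a carbonyl group.

The amine borane is diethylamine borane, `[BH3-:5][NH+:9](CC)CC`, drawn with a formal plus charge on N9 and a formal minus charge on B5. The carbonyl partner is acetaldehyde, `C[CH:7]=[O:2]`, drawn neutral. The two hydrogens that travel start on neighbouring atoms of the amine borane: H9 on nitrogen, H5 on boron. They also land on neighbouring atoms of the carbonyl group, and the pairing is what to keep straight. H9-N9 breaks and H9-O2 forms, taking the nitrogen's hydrogen to oxygen. B5-H5 breaks and H5-C7 forms, taking the boron's hydrogen to carbon. Two bonds form and two break in this one step, and C7-O2 drops to a single bond. The ethyl groups, the methyl group and the two remaining hydrogens on B5 appear in no bond change. The drawing keeps N9 joined to B5 on both sides.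

New on the right: `[BH2:5][N:9](CC)CC` has lost both formal charges, with N9 bearing no hydrogen and B5 bearing two. In ethanol, `C[CH2:7][OH:2]`, C7 now bears two hydrogens and O2 bears one.

Counted from the complex of the two partners: electronic energies, gas phase, geometries from B3LYP-D3(BJ)/def2-SVP throughout.

A complex of the two molecules lies 13.1 kcal/mol below them at B3LYP-D3(BJ)/def2-SVP, and the saddle point 0.5 kcal/mol below them: counted from the separated molecules the barrier would be negative, so the barriers here count from the complex.

Keep basis-set superposition in mind: with a double-zeta basis, partners that sit close use each other's basis functions, so the complex and the saddle point both come out a few kcal/mol too low relative to the separated molecules.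

From B3LYP-D3(BJ)/def2-SVP to B3LYP-D3(BJ)/def2-TZVP this step's barrier goes from 12.6 kcal/mol to 14.0 kcal/mol: by +1.4 kcal/mol.

Among the 155 steps of its class computed alike the median move is +1.4 kcal/mol; between +0.7 kcal/mol and +1.9 kcal/mol lie eight of ten: this step lies inside that span.

What to allow for on a next step of this class computed alike: 0.7 kcal/mol around the barrier at B3LYP-D3(BJ)/def2-SVP with the class's median added, as in eight of ten or more of these steps.

For this step too the sum came within the allowance: 14.0 kcal/mol, 0.0 kcal/mol from its barrier at B3LYP-D3(BJ)/def2-TZVP; without the median added the miss is 1.4 kcal/mol; this step is itself among the 155 steps counted.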